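`Cc1ccc(CC[C:6](CCc2ccc(C)cc2)=[O:1])cc1.[RuH:5]<-1<-2<-3<-4<-5<-6([N](S(=O)(=O)c7ccc(C)cc7)CC[NH2:4]6)<-[c]6(C)[cH]1[cH]2[c]5([cH]4[cH]63)C(C)C`

Some things stay the same on both sides: the cymene ring on ruthenium, the tosyl group on its nitrogen, the ethylene bridge between the nitrogens, and the tolyl-ended chains on either flank of C6. I hold those fixed and look for what changes. Here is the step, a ketone beside a ruthenium hydride, with the alcohol and the ruthenium amide on the far side: `Cc1ccc(CC[C:6](CCc2ccc(C)cc2)=[O:1])cc1.[RuH:5]<-1<-2<-3<-4<-5<-6([N](S(=O)(=O)c7ccc(C)cc7)CC[NH2:4]6)<-[c]6(C)[cH]1[cH]2[c]5([cH]4[cH]63)C(C)C>>Cc1ccc(CC[CH:6](CCc2ccc(C)cc2)[OH:1])cc1.[Ru:5]<-1<-2<-3<-4<-56([N](S(=O)(c7ccc(C)cc7)=O)CC[NH:4]6)<-[cH]6[c]5(C(C)C)[cH]1[cH]2[c]4(C)[cH]63`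

Arrows in the drawing mark atoms through which ligands lend electrons to the metal, and neighbouring carbons with arrows are held side-on as one unit. At the start Ru5 carries cymene and a tosylated ethylenediamine. The source of energies and geometries is a neural network potential named OrbMol v2. The two drawn molecules make up a single complex at the start and at the end. I read the left side first. On the metal I count the ring, both nitrogens and H5. N4 carries H4, and C6 bears O1 between its chains. As drawn, the step is a transfer of two hydrogens, one from ruthenium and one from nitrogen, to a carbonyl group. By the drawing, C6-H5 and O1-H4 form, and Ru5-H5 and N4-H4 break. On the far side the ketone has become an alcohol, and the metal keeps both nitrogens.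

Now I ask what the drawing leaves open. Do the hydrogens cross in step, or does one lead? Does the path stop anywhere between ketone and alcohol? What does the ring of moving atoms look like at its tightest? What does the crossing cost, and where does it end?

I start with the bonds in motion. At the transition state C6-H5 stands at 1.24 Å, and Ru5-H5 is 1.86 Å in the transition state. At the saddle point O1-H4 measures 1.29 Å, and at the saddle point N4-H4 reads 1.20 Å. Now the order of events. At this saddle point the hydride has already moved over and the proton is the atom that moves. I check the remaining ring bonds. O1-C6 comes to 1.33 Å at the saddle point, and Ru5-N4 is 2.09 Å at the saddle point. Then I sight along each hydrogen's line. The angle Ru5-H5-C6 measures 151° at the saddle, and at the transition state the angle N4-H4-O1 comes to 165°. Bond lengths at the start and the end are left out, as too few were checked. The path runs through to the alcohol, and it is less sure that no ion pair, with the hydride alone moved, lies on the way behind a saddle point of its own. OrbMol v2 stands in for ωB97M-V/def2-TZVPD. Energies come next in my notes. Counting starts at the starting minimum, with gas-phase electronic energy; a small network taught on similar steps at ωB97M-V/def2-TZVPD corrected each electronic energy. I read off a barrier of 15.3 kcal/mol. The start is one located arrangement of the partners, in one conformer, which need not be the lowest. I also note a barrier of 12.9 kcal/mol for the way back. The step ends 2.4 kcal/mol above its start. Zero-point energy is missing from the electronic energies, while a hydrogen moves in this step. The remaining steps of the cycle were not calculated.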